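A: Here is the step. `CCSc1ccc(-c2ncco2)c2c1[C:6](=[O:7])C[C@@H](C)C2.[IrH+:5]<-1<-2<-3<-45(<-[c]6([c]1(C)[c-]2([c]4(C)[c]63C)C)C)<-[NH2:3]CC[N:1]5S(C)(=O)=O>>CCSc1ccc(-c2ncco2)c2c1[C@H:6]([OH:7])C[C@@H](C)C2.[Ir+:5]<-1<-2<-3<-45(<-[c-]6([c]1([c]2([c]4([c]63C)C)C)C)C)[NH:3]CC[N:1]5S(C)(=O)=O`

B: Walk me along it from the ethyl end.

A: An ethyl group sits on sulfur, and sulfur on a benzene ring that also carries an oxazole ring. That benzene ring is fused to a carbon ring with a methyl branch and the carbonyl carbon C6, bonded to O7. The walk then crosses to the partner, where N3 holds H3, and N3 is bonded to Ir5, which holds H5. The energies and geometries were produced by OrbMol v2, which is a neural network potential.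

B: What sits on the metal?

A: At the start Ir5 carries pentamethylcyclopentadienyl and a mesylated ethylenediamine. The charges drawn on the metal and on its ring cancel, and the complex is neutral.

B: And what changes?

A: As drawn, the step is a transfer of two hydrogens, one from iridium and one from nitrogen, to a carbonyl group. By the drawing, C6-H5 and O7-H3 form while Ir5-H5 and N3-H3 break. The two molecules lie together as a single complex at the start and at the end. This is one step of the cycle, from a complex taken as already formed. In the arrangement computed, the aromatic ring on C6 faces the ring ligand of Ir5.

B: The forecaster had the structures, the type of step, the method and a remark on the start, but no number. It took the hydride on iridium to be strongly hydridic, with the electron-rich ring ligand and the amine donor pushing density onto the metal. It reasoned that coordination acidified the proton H3, which held O7 by a hydrogen bond in the starting minimum and pre-organised a ring-shaped path for a single asynchronous move, with H5 travelling first and H3 following late, largely after the saddle point. It counted an attractive contact between the pi surfaces as a help to the saddle point, and set against this the link of the carbonyl to the arene, the neighbouring ethylthio group and a frame resisting a change of shape at C6. It judged the mesyl group a slight weakener of the hydride but a support for the amido product, and it settled on a modest barrier from a hydrogen-bonded complex. For the end it pictured an amido complex helped by nitrogen pi donation, probably holding the new alcohol by a hydrogen bond to N3, and it weighed the new carbon-hydrogen bond against the lost conjugation and the lost metal-hydride bond, which pointed to a step slightly uphill. It placed the saddle point early to central, with Ir5-H5 only a little extended and C6-H5 still long.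

A: OrbMol v2 approximates ωB97M-V/def2-TZVPD, and a small network taught at this level on like steps corrected the electronic energies. Zero-point energy is not part of the electronic energies, and a hydrogen moves in this step. The zero is the starting minimum, with gas-phase electronic energy. The path crosses a saddle point 21.6 kcal/mol above the start. The barrier counts from a single arrangement and conformer of the partners, and a lower one is not ruled out. For the barrier the guess stood at 10.0 kcal/mol, 11.6 kcal/mol too low. The second minimum sits 6.8 kcal/mol above the first. For the end minus the start the forecast stood at 2.0 kcal/mol, 4.8 kcal/mol too low.

B: And the hydride at the transition state?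

A: The hydride still bridges metal and carbon at the saddle point, nearer to carbon, while the proton is on the move. Ir5-H5 runs from 1.58 Å in the reactant form to 1.86 Å in the transition state. C6-H5 moves from 1.25 Å in the transition structure to 1.10 Å in the product form. On Ir5-H5 at the transition state the forecaster offered 1.72 Å, which is 0.14 Å too short. On C6-H5 at the saddle point the forecaster offered 1.50 Å, which is 0.25 Å too long. At the transition state the angle Ir5-H5-C6 comes to 150°.

B: And the proton?

A: N3-H3 goes from 1.02 Å in the reactant form to 1.20 Å in the transition structure. The angle N3-H3-O7 measures 163° at the saddle point. No length is given for O7-H3 at the saddle, where the method is less sure. O7-H3 is 0.97 Å in the product form.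

B: The rest of the frame?

A: O7-C6 moves from 1.21 Å through 1.32 Å at the transition state to 1.41 Å. Ir5-N3 stands at 2.09 Å in the transition state, against 2.16 Å in the reactant form and 1.93 Å in the product form. Ir5-N1 stands at 2.09 Å at the saddle, against 2.13 Å in the reactant form and 2.04 Å in the product form.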